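Question: in the step `C/[N:9]=[C:1](\C)[O:7][C:5](=O)CC#N>>C[N:9]([C:1](C)=[O:7])[C:5](=O)CC#N`, which bonds have to be made and broken, and what stands on each side?

The step drawn here, read from left to right, is a Mumm rearrangement.

N9-C5 forms and O7-C5 breaks: C5 passes from O7 to N9. C1-O7 rises to a double bond, and C1-N9 drops to a single bond. The reactant is an open chain with C1 near its middle: this carbon bears a methyl group, a double bond to N9 and a single bond to O7. N9 carries a methyl group as its one other partner. O7 bridges C1 and C5. C5 is a carbonyl carbon, and its remaining partner is a methylene carbon that bears the cyano group. The product is an imide, also an open chain. Its nitrogen, N9, has three carbon partners: the methyl group, C1 and C5. C1 is the carbonyl carbon of an acetyl group, with O7 as its carbonyl oxygen. C5 is the second carbonyl carbon on that nitrogen, and the methylene carbon with the cyano group stands next to it.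

The comparison is of electronic energies in the gas phase; the geometries come from B3LYP-D3(BJ)/def2-SVP and stay the same at both levels; each reaction energy is taken between the reactant and the product, each at its lowest located minimum.

This step's reaction energy is -18.4 kcal/mol at B3LYP-D3(BJ)/def2-SVP and -16.6 kcal/mol at ωB97M-V/def2-TZVP: a shift of +1.8 kcal/mol.

Within the class, over 147 counted steps, the shift has a median of +2.3 kcal/mol, eight of ten from +1.5 kcal/mol to +3.1 kcal/mol; this step, one of those counted, lies inside that span.

With a further step of this class in hand, add 2.3 kcal/mol to the value at B3LYP-D3(BJ)/def2-SVP, and the result estimates that step's reaction energy at ωB97M-V/def2-TZVP, give or take 0.8 kcal/mol, that span's farthest reach from its median; such a margin covers the move from one level to the other and says nothing of the error left at the second.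

On this step: -18.4 kcal/mol plus 2.3 kcal/mol gives -16.1 kcal/mol; the calculation at ωB97M-V/def2-TZVP has -16.6 kcal/mol; the difference, 0.5 kcal/mol, is inside the margin.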